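Looking at `CN(C)C(=O)[CH:4]=[N+:3]=[N-:2].CS[C:9]#[C:1]C>>CS[C:9]1=[C:1](C)[C@H:4](C(=O)N(C)C)[N:3]=[N:2]1`, the forecaster thought of a three-atom dipole adding across a two-atom partner. The step drawn here, read from left to right, is a 1,3-dipolar cycloaddition of a diazo compound to an alkyne. Partner A is `CN(C)C(=O)[CH:4]=[N+:3]=[N-:2]`, which bears N2, N3 and C4, and partner B is `C[C:1]#[C:9]SC`, which bears C1 and C9.

Partner A is a chain of three atoms, C4, N3 and N2, with a formal positive charge on N3 and a formal negative charge on N2. C4 carries one hydrogen and the dimethylamide group. Partner B has the triple bond C1-C9, with a methyl group on C1 and a methylthio group on C9. Two bonds form, C4-C1 and N2-C9, and the product contains a five-membered ring of C1, C9, N2, N3 and C4. C4-N3 drops to a single bond, and C1-C9 is drawn as a double bond in the product. C4 ends up with four neighbours: its hydrogen, the dimethylamide group, C1 and N3.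

The forecaster reasoned that the amide group on C4 would withdraw electron density from partner A. It reasoned that this would make partner A somewhat less nucleophilic than a simple diazo compound and would leave C4 as the nucleophilic terminus. The forecaster thought that the methylthio group on C9 would act as a donor and would polarize the triple bond, but it mistook C1 for the more electrophilic carbon, when such a donor makes C1 the more nucleophilic one. On that mistaken premise, attack of C4 on C1 should lead, and the forecaster argued that the sulfur lone pair would stabilize any positive character on C9. The forecaster concluded that the transition state should be markedly asynchronous, with C4-C1 considerably more advanced than N2-C9. The C4-C1 distance should accordingly come out clearly shorter than the N2-C9 distance. The forecaster judged the electronic match to be only fair for an unactivated partner B and a moderately deactivated partner A. It expected a barrier somewhat above those of activated systems. The forecaster pictured one bond well developed, the other lagging and partner B only mildly bent, and it concluded that the transition state would be central.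

Now the calculation. What follows is electronic energy at ωB97M-V/def2-TZVP on geometries from B3LYP-D3(BJ)/def2-SVP in the gas phase, with each barrier counted from the separated molecules, wherever nothing else is named. The balance of the step is a reaction energy of -50.7 kcal/mol at ωB97M-V/def2-TZVP//B3LYP-D3(BJ)/def2-SVP in the gas phase, in electronic energy, between the separate, relaxed molecules of the two sides. Next come the frontier orbitals of the two molecules. Partner A has the HOMO of partner A at -6.5 eV at B3LYP-D3(BJ)/def2-SVP and the LUMO of partner A at -1.9 eV at B3LYP-D3(BJ)/def2-SVP. Partner B has the HOMO of partner B at -5.8 eV at B3LYP-D3(BJ)/def2-SVP and the LUMO of partner B at 0.2 eV at B3LYP-D3(BJ)/def2-SVP. The gap from the HOMO of partner B to the LUMO of partner A at B3LYP-D3(BJ)/def2-SVP, 3.9 eV, is smaller than the gap from the HOMO of partner A to the LUMO of partner B at B3LYP-D3(BJ)/def2-SVP, 6.7 eV.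

How high is the saddle point? The calculation gives a 19.5 kcal/mol barrier at ωB97M-V/def2-TZVP//B3LYP-D3(BJ)/def2-SVP in the gas phase, in electronic energy, above the separated molecules. The blind forecast of 21.0 kcal/mol for the barrier in electronic energy above the separated molecules at ωB97M-V/def2-TZVP//B3LYP-D3(BJ)/def2-SVP in the gas phase turned out 1.5 kcal/mol too high, which counts as a hit.

The geometry of the saddle point comes next. For the new bond at C4, the computed path has C4-C1 at 1.50 Å at the product end of the path and C4-C1 at 2.18 Å at the transition state. The forecast of 2.20 Å for C4-C1 turned out 0.02 Å too long, which counts as a hit. The new bond at N2 shows N2-C9 at 1.44 Å at the product end of the path and N2-C9 at 2.37 Å at the transition state. The forecast of 2.65 Å for N2-C9 turned out 0.28 Å too long.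

Charges are IAO charges and bond orders are Wiberg bond orders in the IAO basis, at B3LYP-D3(BJ)/def2-SVP. What has moved between the two molecules at the saddle point? Partner A has given up 0.10 e of charge at the transition state, and partner B has taken up 0.10 e of charge at the transition state. How far have the bonds come? The two new bonds show a C4-C1 bond order of 0.32 at the transition state and an N2-C9 bond order of 0.24. The bonds inherited from the two molecules show a C4-N3 bond order of 1.27, a C1-C9 bond order of 2.38 and an N3-N2 bond order of 2.31. C4-C1 stands at 33% of its change in bond order, and N2-C9 stands at 22% of its change in bond order. The two forming bonds have made 27% of their change in bond order on average. As to the look of the saddle point, the blind forecast that the transition state would be central does not hold: this is an early transition state.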